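`C[C@@H:1]1[CH:7]=[C:9](C(F)(F)F)[CH2:6][S:3]1(=O)=O`

The bonds that have to be made and broken among C1, S3, C6, C7 and C9 can be read off the reaction as drawn: `C[C@@H:1]1[CH:7]=[C:9](C(F)(F)F)[CH2:6][S:3]1(=O)=O>>C/[CH:1]=[CH:7]/[C:9](C(F)(F)F)=[CH2:6].O=[S:3]=O`. The step drawn here, read from left to right, is a cheletropic loss of sulfur dioxide from a 3-sulfolene to a diene.

The reactant, `C[C@@H:1]1[CH:7]=[C:9](C(F)(F)F)[CH2:6][S:3]1(=O)=O`, is a five-membered ring of four carbons and one sulfur, running from C1 to C7, C9, C6 and S3 and back to C1. S3 carries two oxygens, each by a double bond, and it is held in the ring by single bonds to C1 and C6. C1 is a stereocentre as drawn and bears a methyl group and one hydrogen. C7 bears one hydrogen and shares the ring's one carbon-carbon double bond, C7-C9, with C9. C9 bears the trifluoromethyl group and no hydrogen. C6 is a methylene carbon with two hydrogens.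

Two bonds break, C1-S3 and C6-S3, and that takes the sulfur with its two oxygens out of the ring. The three carbon-carbon bonds of the chain from C1 to C6 all change their order. C1-C7 rises to a double bond, C7-C9 drops to a single bond, and C9-C6 rises to a double bond. No bond forms between atoms that were unconnected in the reactant.

What comes out is two separate molecules. One is the open-chain `[CH2:6]=[C:9](/[CH:7]=[CH:1]/C)C(F)(F)F`, whose new double bonds are C1-C7, drawn trans, and the C9-C6 bond, which ends the chain in a methylene group. C1 is no longer a stereocentre, and it now bears its methyl group, its hydrogen and the double bond to C7. The other is `O=[S:3]=O`, in which S3 holds its two oxygens and no carbon.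

Counted from the reactant at its lowest located minimum; in this class one molecule passes through the saddle point; all at B3LYP-D3(BJ)/def2-SVP, geometries and harmonic frequencies too, as an ideal gas at 298.15 K and 1 atm. Added here are the changes in zero-point energy and thermal enthalpy and the entropy term, which is minus the temperature times the change in entropy. In electronic energy 20.1 kcal/mol, in free energy 16.5 kcal/mol: this reaction's correction comes to -3.6 kcal/mol. By itself the entropy term is -1.9 kcal/mol: on one molecule's way to the saddle point, translation and nearly all rotation stay as they were. 488 reactions of the class are counted: their median correction is -2.6 kcal/mol, and four of five run from -3.3 kcal/mol to -1.8 kcal/mol; here it lies under that range. For a further reaction of the class: its electronic barrier less 2.6 kcal/mol, margin 0.8 kcal/mol: enough in at least four of five counted reactions. Here: 17.5 kcal/mol with the median correction, 16.5 kcal/mol by the calculation: 1.0 kcal/mol apart, outside the margin. This step's electronic barrier is better taken from ωB97M-V/def2-TZVP, which on the same geometries gives 33.3 kcal/mol.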